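Two structures, one first thought: `C=[C:5]([C:6](=O)O)/[C:3](C)=[C:4](\C)N>>C=[C:5]=[C:3](C)[C@@:4](C)(N)[C:6](=O)O`. The forecaster thought of a thermal shift, with the carboxyl carbon C6 travelling across the three-carbon unit of C5, C3 and C4.

Read the drawing atom by atom. In the reactant, C5 bears the carboxyl group and a methylene end, and it is joined to C3. C3 bears a methyl group and is double-bonded to C4, which bears a methyl group and the amino group. In the product the carboxyl group stands on C4, beside the methyl and amino groups, and C5 is the centre of a cumulated diene running from the methylene end to C3. C4 ends up carrying four different groups. So C6-C5 breaks and C6-C4 forms. C3-C4 drops to a single bond, and C5-C3 rises to a double bond.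

The forecaster reasoned that a concerted shift of this kind lacks favourable orbital overlap, and that this should push the barrier up. It reasoned that the carbonyl pi system on C6 could interact with the allyl fragment, and that this should soften the shift compared with a plain alkyl migration. The forecaster thought the amino group on C4 would push electron density into the allyl fragment, which should help the bond-making side. Against this, the forecaster argued that the product should pay for its allene and for the lost conjugation of the dienoic acid, so the step should be endothermic. The forecaster concluded that the transition state would be late on the path. It expected both partial bonds to be long and the forming C6-C4 to be the shorter of the two.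

Now the computed path. Unless something else is named, an energy here is an electronic energy at B3LYP-D3(BJ)/def2-SVP in the gas phase, and a barrier is counted from the minimum at the reactant end of the path. At the transition state the reacting atoms form a ring of four atoms. The saddle point carries a single imaginary frequency of 1170i cm-1. C6-C4 makes up 44% of the stretching of the two forming and breaking bonds in the imaginary mode, and C6-C5 makes up 56% of the stretching of the two forming and breaking bonds in the imaginary mode.

How high is the climb? It comes out as a barrier of 92.7 kcal/mol in electronic energy above the minimum at the reactant end of the path at M06-2X/def2-TZVP//B3LYP-D3(BJ)/def2-SVP in the gas phase. Beside it stands a barrier of 91.2 kcal/mol in electronic energy above the minimum at the reactant end of the path at ωB97M-V/def2-TZVP//B3LYP-D3(BJ)/def2-SVP in the gas phase. Third comes a barrier of 90.3 kcal/mol in electronic energy above the minimum at the reactant end of the path at B3LYP-D3(BJ)/def2-SVP in the gas phase. The blind forecast of 40.0 kcal/mol for the barrier in electronic energy above the minimum at the reactant end of the path at B3LYP-D3(BJ)/def2-SVP in the gas phase lies 50.3 kcal/mol under the calculated value. For the whole step the calculation gives a 20.0 kcal/mol reaction energy in electronic energy between the minima at the two ends of the path at B3LYP-D3(BJ)/def2-SVP in the gas phase.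

Next, the two partial bonds. The bond that breaks begins as C6-C5 measuring 1.50 Å at the reactant end of the path. Then comes C6-C5 measuring 1.70 Å at the transition state. The forecast of 2.20 Å for C6-C5 is 0.50 Å longer than the calculated value. The new bond shows C6-C4 measuring 1.70 Å. The forecast of 2.05 Å for C6-C4 is 0.35 Å longer than the calculated value. It ends as C6-C4 measuring 1.54 Å at the product end of the path.

What remains is the look of the saddle point. The charges are IAO charges and the bond orders are of Wiberg's kind, in the IAO basis. The two partial bonds have C6-C4 with a bond order of 0.68 at the transition state and C6-C5 with a bond order of 0.66. The carbon chain has C5-C3 with a bond order of 1.26 and C3-C4 with a bond order of 1.01. C6-C4 has covered 74% of the way to its product bond order, while C6-C5 has covered 33% of the way to its product bond order. On average the two forming and breaking bonds stand at 53% of their change in bond order, and the calculation gives a synchronicity of 0.62 at the transition state. The sequence of the two bonds comes next. Along the path C6-C4 changes before C6-C5, and at the transition state, C6-C5 is less advanced than C6-C4. The path runs in one stage. The blind forecast that the transition state would be late does not hold: the saddle point is central.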